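`FC(F)(F)[C:4]([CH:7]=[CH2:9])=[CH2:2].C/[N:6]=[CH:1]/c1ccncc1`

One position changes in this series: C4 of the diene. It carries a trifluoromethyl, bromo, fluoro, chloro, formyl or methyl group, and the partner in every member is the same molecule, `C/[N:6]=[CH:1]/c1ccncc1`, with N6 doubly bonded to C1 and a pyridine ring on C1. The diene of the trifluoromethyl member is `C=CC(=C)C(F)(F)F`, that of the bromo member `C=CC(=C)Br`, and that of the formyl member `C=CC(=C)C=O`.

What happens in all six members? Drawn for the trifluoromethyl member, the reaction is `FC(F)(F)[C:4]([CH:7]=[CH2:9])=[CH2:2].C/[N:6]=[CH:1]/c1ccncc1>>C[N:6]1[CH2:9][CH:7]=[C:4](C(F)(F)F)[CH2:2][C@H:1]1c1ccncc1`. Two bonds form, C2-C1 and C9-N6, and the reacting atoms make a ring of six atoms at the transition state. C4-C7 rises to a double bond, while C2-C4, C7-C9 and C1-N6 each drop to a single bond. The drawn product holds a ring of six atoms, running N6, C1, C2, C4, C7, C9 and back to N6.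

Where does the variation sit relative to these atoms? The group stands on C4, which is bonded to C2 and to C7. C4 itself takes up no new bond. Its direct neighbour C2 does take one, and C9 is reached from C4 through C7.

How do the members sort as drawn? The ring at the transition state and the atoms that take up the new bonds are the same in all six, and the grouping lies in what is attached to C4. In the bromo, fluoro and chloro members a single halogen atom is bonded to C4. In the trifluoromethyl, formyl and methyl members C4 carries a carbon atom, which bears three fluorine atoms, a double bond to oxygen, or three hydrogen atoms.

How high is the climb for each group? The level is ωB97M-V/def2-TZVP//B3LYP-D3(BJ)/def2-SVP in the gas phase, the energies are given in electronic energy and a barrier is counted from the separated molecules, unless something else is named. Set side by side, the barrier in electronic energy above the separated molecules at ωB97M-V/def2-TZVP//B3LYP-D3(BJ)/def2-SVP in the gas phase for the trifluoromethyl member, 19.6 kcal/mol, and that for the bromo member, 20.5 kcal/mol, are about the same. Among the remaining halogen members, the barrier in electronic energy above the separated molecules at ωB97M-V/def2-TZVP//B3LYP-D3(BJ)/def2-SVP in the gas phase for the fluoro member, 21.7 kcal/mol, and that for the chloro member, 20.9 kcal/mol, are about the same. The two members left, both joined to C4 through carbon, make the third pair: the barrier in electronic energy above the separated molecules at ωB97M-V/def2-TZVP//B3LYP-D3(BJ)/def2-SVP in the gas phase for the formyl member, 20.1 kcal/mol, is lower than that for the methyl member, 23.2 kcal/mol. All of this lies within a range of 3.6 kcal/mol between the lowest and the highest value of the barrier in electronic energy above the separated molecules at ωB97M-V/def2-TZVP//B3LYP-D3(BJ)/def2-SVP in the gas phase in the series.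

What changes from member to member along with these barriers? One quantity to set beside them is the energy of the whole reaction. In rising order of the reaction energy in electronic energy between the separate, relaxed molecules of the two sides at ωB97M-V/def2-TZVP//B3LYP-D3(BJ)/def2-SVP in the gas phase: the formyl member, -37.1 kcal/mol; the trifluoromethyl member, -35.1 kcal/mol; the methyl member, -33.4 kcal/mol, and the bromo member, -33.2 kcal/mol, and the chloro member, -33.0 kcal/mol, about the same; the fluoro member, -31.6 kcal/mol. Does the reaction energy go along with the barrier here?

Among the six members, in six of the seven pairs that differ in both, the lower barrier in electronic energy above the separated molecules at ωB97M-V/def2-TZVP//B3LYP-D3(BJ)/def2-SVP in the gas phase goes with the lower reaction energy between the separate, relaxed molecules of the two sides, in the other one with the higher; in two further pairs the barrier differs though the reaction energy does not.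

The transition state itself comes next. By bond order is meant the Wiberg bond order in the IAO basis, by charge the IAO charge, at B3LYP-D3(BJ)/def2-SVP. How far have the two new bonds come there, and which of them has come further? The transition state is early in all six members. At the transition state of the trifluoromethyl member, C2-C1 is less advanced than C9-N6, with 2.70 Å for C2-C1 and 1.85 Å for C9-N6 at the transition state of the trifluoromethyl member. The same question for the formyl member brings this answer: at the transition state of the formyl member, C9-N6 is further along than C2-C1, and the optimised structure has 2.57 Å for C2-C1 and 1.89 Å for C9-N6 at the transition state of the formyl member. C9-N6 is further along than C2-C1 at the transition state of the fluoro member, with 2.72 Å for C2-C1 and 1.83 Å for C9-N6 at the transition state of the fluoro member.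

What of the charge on C2, the neighbour of C4 that takes up a new bond? For the three halogen members the optimised structures have C2 with a charge of -0.34 e at the transition state of the bromo member, C2 with a charge of -0.35 e at the transition state of the chloro member and C2 with a charge of -0.39 e at the transition state of the fluoro member. The three members joined through carbon have C2 with a charge of -0.32 e at the transition state of the trifluoromethyl member, C2 with a charge of -0.29 e at the transition state of the formyl member and C2 with a charge of -0.33 e at the transition state of the methyl member. Does the charge on C2 go along with the barrier here?

Among the six members, in five of the six pairs that differ in both, the lower barrier in electronic energy above the separated molecules at ωB97M-V/def2-TZVP//B3LYP-D3(BJ)/def2-SVP in the gas phase goes with the less negative charge on C2 at the transition state, in the other one with the more negative; in three further pairs the barrier differs though that charge does not.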